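In `C[N@+:5](Cc1ccccc1)([CH2:1][C:7]#[CH:3])[O-:6]>>C[N:5](Cc1ccccc1)[O:6][CH:3]=[C:7]=[CH2:1]`, C3-O6 is the bond to be made and C1-N5 the bond to be broken. The step drawn here, read from left to right, is a [2,3] shift of propargylamine N-oxides to O-allenyl hydroxylamines. The reactant is a tertiary amine oxide: N5 carries a formal positive charge and four different groups, namely O6 with its formal negative charge, a methyl group, a benzyl group and the propargyl group attached through its methylene carbon C1. N5 is a stereocentre, drawn with one defined configuration. From C1 the chain runs to C7 and on to the terminal alkyne carbon C3, which bears one hydrogen, and C7 and C3 share a triple bond. O6 and C3 are the two ends of the atom chain O6, N5, C1, C7, C3, and the new bond joins them across it. In the product, O6 stands between N5 and C3, and N5 is a neutral amine nitrogen with three groups. C3, C7 and C1 form an allene: C7-C1 is a double bond, C3-C7 is a double bond, C3 bears O6 and one hydrogen, and C1 is a terminal methylene. Geometries from B3LYP-D3(BJ)/def2-SVP; on them electronic energies in the gas phase, barriers from the reactant at its lowest located minimum. From B3LYP/def2-SVP to B3LYP-D3(BJ)/def2-SVP this step's barrier goes from 16.4 kcal/mol to 17.2 kcal/mol: by +0.8 kcal/mol. Eight of ten of the 36 steps of its class computed alike show a move between -1.3 kcal/mol and +0.3 kcal/mol, with a median of 0.0 kcal/mol: this step lies over the upper end of that span. The class's median move, 0.0 kcal/mol, is slight, and the allowance is what counts; take the barrier at B3LYP/def2-SVP of a next step computed alike and add the median of its class; the barrier at B3LYP-D3(BJ)/def2-SVP should lie within 1.3 kcal/mol of that: eight of ten or more of the counted steps lay inside. On this step itself the barrier at B3LYP/def2-SVP lies 0.8 kcal/mol from the one at B3LYP-D3(BJ)/def2-SVP; the median added brings it to 16.4 kcal/mol, 0.8 kcal/mol away: within the allowance; the allowance is the longer of the span's two sides from the median, so a step beyond the end nearer the median can still lie within the allowance. This step belongs to the 36 steps counted. This step's barrier is better taken from ωB97M-V/def2-TZVP, which on the same geometries gives 26.0 kcal/mol.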